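`F[C:3]1=[CH:4][CH2:6][CH:11]=[CH:7][CH2:9]1>>F[c:3]1[cH:4][cH:6][cH:11][cH:7][cH:9]1.[H][H]`

`Clc1ccc([C:3]2=[CH:4][CH2:6][CH:11]=[CH:7][CH2:9]2)cc1>>Clc1ccc(-[c:3]2[cH:4][cH:6][cH:11][cH:7][cH:9]2)cc1.[H][H]`

The two reactions drawn here belong to one class: read from left to right, each is a loss of dihydrogen from a cyclohexa-1,4-diene to an arene.

The same six-membered carbon ring reacts in both. It has two double bonds, C4-C3 and C7-C11, and two saturated ring carbons, C6 and C9, which stand opposite one another. Each of these saturated carbons carries one of the hydrogens that leave: H6 on C6 and H9 on C9. In the fluoro member and the 4-chlorophenyl member alike, one bond forms and two break. The new bond is H6-H9, and the bonds lost are H6-C6 and C9-H9.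

The one change between the members is the group on C3. The fluoro member has a fluorine atom there. The 4-chlorophenyl member has a benzene ring joined to C3 through one of its carbons, with chlorine para to that link. C3 is not one of the atoms that gains or loses a drawn bond. It is bonded directly to C9, one of the two carbons that give up a hydrogen, and it stands two bonds from C6.

Both reactions give dihydrogen. The second product is fluorobenzene for the fluoro member and a chlorinated biphenyl for the 4-chlorophenyl member.

Either member's barrier starts from the reactant at its lowest located minimum; electronic energy and the gas phase apply to every barrier here; which barrier is the lower is said only for gaps over 1.0 kcal/mol; each structure is the one optimised at B3LYP-D3(BJ)/def2-SVP, whatever the level of its energy.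

At B3LYP/def2-SVP the barrier is 52.4 kcal/mol for the fluoro member and 48.3 kcal/mol for the 4-chlorophenyl member: the 4-chlorophenyl member has the lower barrier, by 4.1 kcal/mol.

At B3LYP-D3(BJ)/def2-SVP the calculation gives 50.2 kcal/mol for the fluoro member and 46.0 kcal/mol for the 4-chlorophenyl member; between the two lies a gap of 4.2 kcal/mol, the 4-chlorophenyl member being the lower.

The change from B3LYP/def2-SVP to B3LYP-D3(BJ)/def2-SVP moves the fluoro member's barrier by -2.2 kcal/mol and the 4-chlorophenyl member's by -2.3 kcal/mol; with its sign, as the 4-chlorophenyl member's barrier less the fluoro member's, the gap reads -4.1 kcal/mol and then -4.2 kcal/mol: a move of 0.1 kcal/mol.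

With 107 pairs of 71 reactions of this class counted, 2.2 kcal/mol is the median size of a barrier's move and 0.1 kcal/mol that of a gap's; eight of ten gaps move by 0.2 kcal/mol or less; the order that is called at B3LYP/def2-SVP, in 46 pairs, stands at B3LYP-D3(BJ)/def2-SVP in 43, is turned round in none and is too close to call in 3; this pair is one of those counted.

As for a further pair of this class, the gap at B3LYP/def2-SVP carries over to B3LYP-D3(BJ)/def2-SVP as it is, within 0.2 kcal/mol in eight cases of ten; a barrier by itself moves by 2.2 kcal/mol in the median, at least twice as far as a gap (0.1 kcal/mol); these numbers are on the change of level alone, not on how true either level is.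

The gap of this pair moves by 0.1 kcal/mol, which lies within the 0.2 kcal/mol that covers eight cases of ten; and the order stands: the lower barrier is the 4-chlorophenyl member's at B3LYP/def2-SVP and at B3LYP-D3(BJ)/def2-SVP.

How often such an estimate holds was counted on some computed cases of the class; for further cases it may hold less often.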